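In `CCO[C@@]1(C)C[C@@H:4]2[N:9]=[N:1][C@@:5]1(C)[N:3]=[N:8]2>>CCO[C@@]1(C)C[CH:4]=[N:9][N:1]=[C:5]1C.[N:8]#[N:3]` the bonds to be broken are C5-N3 and N8-C4, and no new pair of atoms is joined.

What holds these atoms in the reactant? C4 and C5 are the two bridgeheads of a bicyclic skeleton. C4 bears a hydrogen and C5 a methyl group. Three bridges of two atoms each run between them: N9 and N1, doubly bonded to each other; N8 and N3, also doubly bonded; and a carbon pair, a methylene on C4 joined to a quaternary carbon on C5 that bears an ethoxy group and a methyl group. Any two of the bridges, with C4 and C5, close a ring of six atoms.

Which bridge leaves? The broken bonds are the two that tie N3 and N8 to the bridgeheads, so that pair departs as dinitrogen. The remaining two bridges stay joined at C4 and C5 and form the ring of six atoms in the product.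

What becomes of the bonds that remain? N3-N8 rises to a triple bond. C5-N1 rises to a double bond, and C4-N9 rises to a double bond. N9-N1 drops to a single bond. The ring thus holds the chain C4, N9, N1, C5, with a double bond at each end and a single bond between the two nitrogens. Each bridgehead carbon gives up one bond to nitrogen and takes a second bond to its other nitrogen, so C4 and C5 keep four bonds apiece.

What stays untouched? The ethoxy group, both methyl groups, the methylene and the hydrogen on C4 keep their bonds. As drawn, C4 and C5 are stereocentres in the reactant; in the product each is a trigonal carbon of a carbon-nitrogen double bond. The quaternary carbon remains a stereocentre.

How high is the saddle point on the way to these two products?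

Energies are electronic, at B3LYP-D3(BJ)/def2-SVP; the barrier is counted from the minimum at the reactant end of the path; each number in a solvent rests on single points at the gas-phase geometries and is set against the gas phase; 0.5 kcal/mol or less counts as about the same. For this departure of dinitrogen, the calculation finds a barrier of 8.8 kcal/mol in the gas phase.

In the conductor-like model acetonitrile raises the barrier by 0.2 kcal/mol and toluene raises it by 0.1 kcal/mol: both count as about the same as in the gas phase. In SMD acetonitrile raises the barrier by 0.6 kcal/mol and toluene raises it by 0.4 kcal/mol: the second counts as about the same as in the gas phase. Which of the two continuum models is used, the conductor-like one or SMD, moves the barrier by no more than 0.5 kcal/mol for either solvent.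

The charges are IAO charges. The labelled atoms as drawn are the bridgehead carbons C4 and C5 and the nitrogens N1, N3, N8 and N9, and the bonds that change at them are C5-N3, N8-C4, C5-N1, C4-N9, N3-N8 and N9-N1. At the transition state the labelled atoms bear about as much charge, signs aside, as at the reactant end of the path. In every 100 steps computed alike whose labelled atoms bear about as much charge, signs aside, at the transition state, acetonitrile in the conductor-like model lowers the barrier in 51, raises it in 16 and leaves it about the same in 33: this step belongs to the 33 with about the same barrier; in SMD acetonitrile raises this step's barrier.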